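`C[C:8](=O)[O:6]/[CH:9]=[CH:1]\[C:3](c1ccccn1)=[O:5]>>C[C:8](=O)[O:5]/[C:3](c1ccccn1)=[CH:1]\[CH:9]=[O:6]`

`C[Si](C)(C)C[C:3](/[CH:1]=[CH:9]\[O:6][C:8](C)=O)=[O:5]>>C[Si](C)(C)C/[C:3](=[CH:1]/[CH:9]=[O:6])[O:5][C:8](C)=O`

One class holds both reactions shown: taken from left to right as drawn, either one is a 1,5-shift of an acyl group between the two oxygens of an enol ester of a 1,3-dicarbonyl compound.

One group differs between the two reactions: C3 bears a 2-pyridyl group in the 2-pyridyl member and a (trimethylsilyl)methyl group in the (trimethylsilyl)methyl member. Left-hand side, either member: an enol acetate, with the acetyl group on O6 and O6 on C9, and a ketone at C3, whose oxygen is O5. Right-hand side, either member: an enol acetate again, now with the acetyl group on O5 and O5 on C3, and an aldehyde at C9, whose oxygen is O6. New on the right-hand side is O5-C8; O6-C8 is lost. C3-C1 rises to a double bond, and so does C9-O6. O5-C3 drops to a single bond, and so does C1-C9. The changed group is on C3 on both sides, so it sits directly on an atom whose bonds change, next to O5 and C1. C9, O6 and C8 are further off. In the 2-pyridyl member a ring carbon is the atom joined to C3; in the (trimethylsilyl)methyl member it is a methylene carbon, with the silicon one atom beyond.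

Reactants and products keep the structures optimised at B3LYP-D3(BJ)/def2-SVP, at whichever level their energy is computed; right-hand side less left-hand side, taken between the reactant and the product, each at its lowest located minimum: that is either member's reaction energy; two reaction energies within 1.0 kcal/mol of each other are too close to call; otherwise the more negative one is named as the lower; gas phase and electronic energy are common to the four reaction energies.

The reaction energies at B3LYP-D3(BJ)/def2-SVP are 2.0 kcal/mol (the 2-pyridyl member) and 1.0 kcal/mol (the (trimethylsilyl)methyl member), 1.0 kcal/mol from each other: no lower member is named.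

The 2-pyridyl member has a reaction energy of 2.7 kcal/mol at B3LYP-D3(BJ)/def2-TZVP, the (trimethylsilyl)methyl member one of 1.1 kcal/mol; the difference comes to 1.6 kcal/mol, and the lower value belongs to the (trimethylsilyl)methyl member.

On paper, the (trimethylsilyl)methyl member's reaction forwards and the 2-pyridyl member's backwards add up to an exchange, whose energy is the (trimethylsilyl)methyl member's reaction energy less the 2-pyridyl member's.

As the level changes, the 2-pyridyl member's reaction energy shifts by +0.7 kcal/mol, the (trimethylsilyl)methyl member's by +0.1 kcal/mol: the difference goes from -1.0 kcal/mol to -1.6 kcal/mol, a change of 0.6 kcal/mol.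

Within the class (309 counted pairs from 233 reactions), a reaction energy shifts by 0.4 kcal/mol in the median, a difference by 0.2 kcal/mol (sizes only); eight in ten differences change by 1.0 kcal/mol at most; a lower member can be named at B3LYP-D3(BJ)/def2-SVP in 83 pairs: at B3LYP-D3(BJ)/def2-TZVP the same member is lower in 58, the other in none, and the call is too close in 25; this pair is one of the pairs counted for the class.

In the case of one more pair from this class, the difference at B3LYP-D3(BJ)/def2-TZVP can be put equal to the one at B3LYP-D3(BJ)/def2-SVP, a rule that is off by 1.0 kcal/mol or less eight times out of ten; the ranking is kept in 58 of 83 ranked pairs; one reaction energy alone shifts by 0.4 kcal/mol in the median, at least double the 0.2 kcal/mol of a difference; the accuracy of either level is not what these counts test.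

Carried over unchanged, this pair's difference would be off by 0.6 kcal/mol, within the 1.0 kcal/mol allowed; and a ranking is possible at B3LYP-D3(BJ)/def2-TZVP (the (trimethylsilyl)methyl member lower) but not at B3LYP-D3(BJ)/def2-SVP.

How often such an estimate holds was counted on some computed cases of the class; for further cases it may hold less often.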